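Start with the groups around the ring in this reaction: `Cl[C:10]1=[C:3](C2OCCO2)[O:8][C:6](=[O:9])[C:5]1=[O:1]>>[O+:9]#[C-:6].Cl[C:10]([C:3](C1OCCO1)=[O:8])=[C:5]=[O:1]`. What do you see on the left? You see a five-membered ring made of C3, C10, C5, C6 and O8. C10 carries a chlorine atom. C3 carries a dioxolane ring, attached through that ring's acetal carbon. C3 and C10 are joined by the one carbon-carbon double bond of the five-membered ring. Next to C10 stands C5, a ketone carbon bearing O1. Next to C5 stands C6, a carbonyl carbon bearing O9. C6 is also bonded to O8, and O8 links it back to C3, so the ring is a cyclic ester with its ketone carbon directly bonded to the ester carbonyl carbon.

What leaves? Go through the right-hand side atom by atom. Carbon monoxide stands there, made of C6 and O9. C6 has lost both of its ring neighbours: O8-C6 breaks, and C6-C5 breaks. The ring opens and a small molecule departs in the same step.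

And what becomes of the atoms that stay? They make an open chain. O8 is now a carbonyl oxygen on C3, and O8-C3 rises to a double bond. C10-C3 drops to a single bond. C5-C10 rises to a double bond. C5 now stands between C10 and O1 as the central carbon of a ketene. C10 keeps its chlorine, and C3 is now a ketone carbon that still carries the dioxolane ring, which is drawn the same on both sides.

How high is the pass for this loss of carbon monoxide? Each number in a solvent rests on single points at the gas-phase geometries, in electronic energy at B3LYP-D3(BJ)/def2-SVP, and is set against the gas phase; the barrier is counted from the minimum at the reactant end of the path; up to 0.5 kcal/mol counts as about the same. For the opening of the ring the calculation finds a barrier of 30.1 kcal/mol in the gas phase. In acetonitrile the conductor-like model raises the barrier by 2.5 kcal/mol and SMD raises it by 4.1 kcal/mol. In toluene the conductor-like model raises the barrier by 1.4 kcal/mol and SMD raises it by 2.6 kcal/mol. Acetonitrile leaves the barrier 1.1 kcal/mol above where toluene leaves it, both in the conductor-like model. By charge is meant the IAO charge. The labelled atoms are C3, C5, C6, C10 and O8 of the ring as drawn, with the carbonyl oxygens O1 on C5 and O9 on C6; at them O8-C6 and C6-C5 break, O8-C3 and C5-C10 rise to a double bond, C10-C3 drops to a single bond, and C6-O9 rises to a triple bond. Signs aside, the labelled atoms bear about as much charge at the transition state as at the reactant end of the path. Take 100 steps computed alike whose labelled atoms bear about as much charge, signs aside, at the transition state: acetonitrile in the conductor-like model lowers the barrier in 48 of them, leaves it about the same in 35 and raises it in 17; this step is among the 17 with the higher barrier; in SMD acetonitrile raises this step's barrier.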